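Let us start with what the drawing gives us. We have two molecules: `[CH2:7]=[NH:8]`, an imine with a methylene end C7 and a nitrogen N8 that bears one hydrogen, and `[CH3:9]/[CH:5]=[C:4](/C)N`, an alkene in which C4 carries a methyl group and an amino group, while C5 carries one hydrogen and the methyl carbon C9. One hydrogen on C9 is H9, and that is the one we follow.

Now the product, `[CH2:9]=[CH:5][C:4](C)(N)[CH2:7][NH2:8]`. C4 has kept its methyl and its amino group and has picked up C7, so C4-C7 forms. H9 has left its carbon and sits on nitrogen, so C9-H9 breaks and H9-N8 forms. Along the carbon chain, C4-C5 drops to a single bond and C9-C5 rises to a double bond, which leaves a vinyl group on the new quaternary carbon. In the imine, C7-N8 drops to a single bond, and what was an imine ends as an aminomethyl arm.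

Let us trace the reacting atoms around: C4, C7, N8, H9, C9, C5, and back to C4. At the saddle point these atoms form a ring of six. The saddle point and the minima on both sides of it are optimised at B3LYP-D3(BJ)/def2-SVP, and every other level is a single point on those structures.

What do we want to know? How high is the barrier for this step, and by how much does the number differ when we change the level? Before any energy goes on the board we fix our convention: barriers are counted from the separated molecules; unless something else is named they are given in electronic energy, in the gas phase, at B3LYP-D3(BJ)/def2-SVP.

With the geometries held as they are, the barrier in electronic energy above the separated molecules in the gas phase, always with the saddle point and the minima on both sides as optimised at B3LYP-D3(BJ)/def2-SVP, comes to 25.4 kcal/mol at B3LYP-D3(BJ)/def2-SVP, 32.2 kcal/mol at B3LYP/def2-SVP, 33.0 kcal/mol at M06-2X/def2-TZVP and 35.2 kcal/mol at ωB97M-V/def2-TZVP.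

Next we write the differences, taking the levels in the same order. For the level without the dispersion term, set against B3LYP-D3(BJ)/def2-SVP, B3LYP/def2-SVP//B3LYP-D3(BJ)/def2-SVP raises the barrier, counted from the separated molecules, by 6.8 kcal/mol, both in electronic energy in the gas phase. Going on to the next level on our board, set against B3LYP-D3(BJ)/def2-SVP, M06-2X/def2-TZVP//B3LYP-D3(BJ)/def2-SVP raises the barrier, counted from the separated molecules, by 7.5 kcal/mol, both in electronic energy in the gas phase. And for the remaining one, set against B3LYP-D3(BJ)/def2-SVP, ωB97M-V/def2-TZVP//B3LYP-D3(BJ)/def2-SVP raises the barrier, counted from the separated molecules, by 9.8 kcal/mol, both in electronic energy in the gas phase.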